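Given the step `C[N:9]=[N+:4]=[N-:2].CC(C)OC[C:5]#[CH:6]>>CC(C)OC[c:5]1[n:2][n:4][n:9](C)[cH:6]1`, how high is the barrier, how long are the forming bonds at the transition state, and where on the path does that transition state lie?

Seeing the two structures, the forecaster reasoned that they would join in a single transition state. The step drawn here, read from left to right, is a 1,3-dipolar cycloaddition of an azide to an alkyne. Partner A is `C[N:9]=[N+:4]=[N-:2]`, which bears N2, N4 and N9, and partner B is `[CH:6]#[C:5]COC(C)C`, which bears C5 and C6.

The drawing fixes the atoms that matter. In partner A the methyl group is on N9, N4 stands in the middle with the formal positive charge, and N2 is the terminal atom with the formal negative charge. In partner B, C5 is joined through a methylene group and an oxygen to an isopropyl group, and C6 is the alkyne end that bears the hydrogen. The new bonds are N9-C6 and N2-C5. In the product they close a five-membered ring of N9, N4, N2, C5 and C6, with the methyl group on N9 and the ether chain on C5. Nothing is drawn as breaking, and two molecules become one.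

The forecaster argued that the alkoxymethyl group on C5 would act through induction and leave C5 the slightly more electrophilic carbon. It mistook the terminal atom N2 for the nucleophilic end, which in an azide is the substituted nitrogen, and reasoned that N2 would therefore get ahead at C5. On that mistaken premise, the forecaster expected N9 to trail as the supposedly less nucleophilic end, with its methyl group meeting the hydrogen on C6. It expected N2-C5 to be a little shorter than N9-C6 at the transition state, with both in the range for two unactivated partners. The forecaster reasoned that neither partner carried an activating group, so the orbital gap would be large and the barrier high. The forecaster thought that organising two fragments into one tight transition state would add an entropic cost on top. The forecaster concluded from the bond lengths that the transition state would be central in position.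

Now the calculation, and geometry comes first, beginning at the substituted carbon of the alkyne. The optimised transition state has N2-C5 measuring 2.21 Å at the transition state. The forecast of 2.20 Å for N2-C5 is 0.01 Å shorter than the calculated value and counts as a hit.

Next comes the contact at the terminal carbon, where the optimised structure has N9-C6 measuring 2.18 Å. The forecast of 2.30 Å for N9-C6 is 0.12 Å longer than the calculated value and counts as a hit.

For scale, the path ends with N9-C6 measuring 1.36 Å at the product end of the path and N2-C5 measuring 1.36 Å.

How far have the bonds come at the saddle point? Bond orders are Wiberg bond orders in the IAO basis, at B3LYP-D3(BJ)/def2-SVP. On that measure the two new contacts carry a bond order of 0.28 for N9-C6 at the transition state and a bond order of 0.28 for N2-C5. The bonds that the partners bring with them stand at a bond order of 1.47 for N9-N4, a bond order of 2.12 for N4-N2 and a bond order of 2.54 for C6-C5. N9-C6 has covered 22% of the way to its product bond order, and N2-C5 has covered 21% of the way to its product bond order. The two forming bonds have made 21% of their change in bond order on average. The blind forecast that the transition state would be central does not hold: this is an early transition state.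

The energy questions come after the geometry. Unless something else is named, an energy here is a free energy (low modes after Grimme, 1 atm) at ωB97M-V/def2-TZVP on geometries from B3LYP-D3(BJ)/def2-SVP in the gas phase and a barrier is counted from the complex of the two partners. Each partner has to be deformed from its relaxed shape into the shape it has at the saddle point, and that deformation is the first item to price. The electronic distortion energy of partner A at B3LYP-D3(BJ)/def2-SVP in the gas phase, 17.7 kcal/mol, is larger than that of partner B, 6.9 kcal/mol. Against this stands an electronic interaction energy of -11.8 kcal/mol between the two distorted partners at the transition state at B3LYP-D3(BJ)/def2-SVP in the gas phase.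

The frontier orbitals describe the encounter from the electronic side. Partner A has the HOMO of partner A at -7.0 eV at B3LYP-D3(BJ)/def2-SVP and the LUMO of partner A at -0.8 eV at B3LYP-D3(BJ)/def2-SVP. Partner B has the HOMO of partner B at -7.2 eV at B3LYP-D3(BJ)/def2-SVP and the LUMO of partner B at 0.6 eV at B3LYP-D3(BJ)/def2-SVP. The gap from the HOMO of partner A to the LUMO of partner B at B3LYP-D3(BJ)/def2-SVP, 7.6 eV, is larger than the gap from the HOMO of partner B to the LUMO of partner A at B3LYP-D3(BJ)/def2-SVP, 6.5 eV.

Over the whole step the calculation has a -66.4 kcal/mol reaction energy at ωB97M-V/def2-TZVP//B3LYP-D3(BJ)/def2-SVP in the gas phase, in free energy (low modes after Grimme, 1 atm), between the minima at the two ends of the path.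

That leaves the height of the climb, which comes in two forms. The first is a 12.7 kcal/mol barrier at B3LYP-D3(BJ)/def2-SVP in the gas phase, in electronic energy, above the separated molecules. The one that answers the question is a 23.5 kcal/mol barrier at ωB97M-V/def2-TZVP//B3LYP-D3(BJ)/def2-SVP in the gas phase, in free energy (low modes after Grimme, 1 atm), above the complex of the two partners. The blind forecast of 29.0 kcal/mol for the barrier in free energy (low modes after Grimme, 1 atm) above the complex of the two partners at ωB97M-V/def2-TZVP//B3LYP-D3(BJ)/def2-SVP in the gas phase lies 5.5 kcal/mol over the calculated value.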